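`C[C@:8]1(F)[CH:7]=[CH:4][O:6]1>>C/[C:8](F)=[CH:7]/[CH:4]=[O:6]`

`C[C@@:8]1(C(F)F)[CH:7]=[CH:4][O:6]1>>C/[C:8](C(F)F)=[CH:7]/[CH:4]=[O:6]`

One class holds both reactions shown: taken from left to right as drawn, either one is a four-electron ring opening of a 2H-oxete.

The fluoro member and the difluoromethyl member both start from a four-membered ring of one oxygen and three carbons, and both end as an open chain with an aldehyde at one end. On the left-hand side, O6-C8 closes the ring and C4-C7 is the ring's double bond. Going to the right-hand side, O6-C8 breaks, so the ring is open and O6 and C8 share no bond. O6-C4 rises to a double bond, which is the aldehyde's, C7-C8 rises to a double bond, and C4-C7 drops to a single bond. The one group that is changed stands on C8: a fluorine atom in the fluoro member, and a difluoromethyl group, joined through its carbon, in the difluoromethyl member. On each side of the reaction it is attached directly to C8, an atom whose bonds change.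

Reactants and products keep the structures optimised at B3LYP-D3(BJ)/def2-SVP, at whichever level their energy is computed; gas phase and electronic energy are common to the four reaction energies; one definition serves both members: right-hand side less left-hand side, taken between the reactant and the product, each at its lowest located minimum; which member has the lower, that is the more negative, reaction energy is said only for differences above 1.0 kcal/mol.

For the reaction energy at M06-2X/def2-TZVP the calculation returns -22.2 kcal/mol for the fluoro member and -19.1 kcal/mol for the difluoromethyl member, so that the fluoro member lies 3.1 kcal/mol lower.

At ωB97M-V/def2-TZVP the fluoro member shows a reaction energy of -22.0 kcal/mol, the difluoromethyl member one of -19.4 kcal/mol; the difference comes to 2.6 kcal/mol, and the lower value belongs to the fluoro member.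

On paper, the difluoromethyl member's reaction forwards and the fluoro member's backwards add up to an exchange, whose energy is the difluoromethyl member's reaction energy less the fluoro member's.

The step from M06-2X/def2-TZVP to ωB97M-V/def2-TZVP changes the reaction energy of the fluoro member by +0.2 kcal/mol and that of the difluoromethyl member by -0.3 kcal/mol; the difference was +3.1 kcal/mol and becomes +2.6 kcal/mol: a change of 0.5 kcal/mol.

For 368 pairs from 264 reactions of the class, by size, reaction energies shift by 0.3 kcal/mol in the median and differences change by 0.4 kcal/mol; eight in ten differences change by no more than 0.8 kcal/mol; a lower member can be named at M06-2X/def2-TZVP in 296 pairs: at ωB97M-V/def2-TZVP the same member is lower in 280, the other in none, and the call is too close in 16; that count includes this pair.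

Given a further pair from this class, take the difference as it stands at M06-2X/def2-TZVP and use that value at ωB97M-V/def2-TZVP: eight pairs out of ten stay within 0.8 kcal/mol; the ranking is kept in 280 of 296 ranked pairs; in this class one reaction energy alone shifts no more than a difference changes: 0.3 kcal/mol against 0.4 kcal/mol in the median; whether either level is right in itself, these counts do not say.

For this pair the rule is off by 0.5 kcal/mol, a miss within the 0.8 kcal/mol that covers eight pairs in ten; and the fluoro member keeps the lower reaction energy from M06-2X/def2-TZVP to ωB97M-V/def2-TZVP.

How often such an estimate holds was counted on some computed cases of the class; for further cases it may hold less often.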